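`COc1cccc([C:5]2=[C:4](C)[CH2:9][N:3]=[N:8][CH2:7]2)c1`

Start with what hangs on the ring as drawn. C5 carries a methoxyphenyl group, with the methoxy group meta to the point where the aryl ring is attached. C4, the other carbon of the ring double bond, carries a methyl group. Next to these two carbons sit two methylene carbons, C7 on C5 and C9 on C4. Each methylene is tied to one nitrogen of the nitrogen-nitrogen double bond, C7 to N8 and C9 to N3. The reactant is a six-membered ring. Its two sides are not the same: the C7 side has the aryl group next door, the C9 side the methyl group.

The step as drawn is `COc1cccc([C:5]2=[C:4](C)[CH2:9][N:3]=[N:8][CH2:7]2)c1>>COc1cccc([C:5]([C:4](C)=[CH2:9])=[CH2:7])c1.[N:3]#[N:8]`. As drawn, from left to right, this step is a retro-Diels-Alder loss of dinitrogen from a 3,6-dihydropyridazine to a diene.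

Reading the bonds off the drawing, two bonds break, C9-N3 and C7-N8. C9-C4 and C5-C7 each rise to a double bond, C4-C5 drops to a single bond, and N8-N3 rises to a triple bond. The two nitrogens leave as dinitrogen. What stays behind is a diene with the aryl group on C5, the methyl group on C4, and C7 and C9 as its two methylene ends.

From the structures alone, a forecaster had several things to go on. The forecaster reasoned that losing a very stable small molecule and leaving a conjugated diene would make the step strongly downhill. The forecaster inferred a figure for the barrier from that downhill run and from the weakness of the carbon-nitrogen single bonds. The forecaster argued, mistakenly, that a stretching C7-N8 would spread its developing allylic character through C5 into the aryl ring, while C9-N3 would have only the methyl group on C4 to help; in fact C5 is the middle carbon of that allyl unit, and it is a stretching C9-N3 whose allylic character can reach the aryl ring. From that mistaken premise, the forecaster expected C7-N8 to lengthen ahead of C9-N3. The forecaster pictured both bonds breaking in one motion, with one transition state and no intermediate. The forecaster concluded that a strongly downhill step would have an early transition state that looks like the reactant.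

Now to the calculation, and to the path from the reactant end onward. What follows is electronic energy at B3LYP-D3(BJ)/def2-SVP in the gas phase wherever nothing else is named, with each barrier counted from the minimum at the reactant end of the path. The bond orders are of Wiberg's kind, in the IAO basis and the charges are IAO charges.

The thing to watch in the ring is the pair of carbon-nitrogen bonds, so take a look at them on the climb. 25% into the stretch of the path in which the bonds change, the electronic energy at B3LYP-D3(BJ)/def2-SVP in the gas phase stands at 11.6 kcal/mol above the minimum at the reactant end of the path; C9-N3 is 1.85 Å long (bond order 0.61), C7-N8 is 1.76 Å long (0.67). At this point C9-N3 is the longer bond, against the guess that C7-N8 would lengthen ahead of it.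

Where does the transition state lie? The transition state comes at 29% of the stretch of the path in which the bonds change. The blind forecast that the transition state would be early does not hold: judged by how far the bond changes have come, the transition state is central.

How high is that saddle point? The calculation gives an 11.9 kcal/mol barrier in electronic energy above the minimum at the reactant end of the path at B3LYP-D3(BJ)/def2-SVP in the gas phase, and right beside it stands a 14.9 kcal/mol barrier in electronic energy above the minimum at the reactant end of the path at ωB97M-V/def2-TZVP//B3LYP-D3(BJ)/def2-SVP in the gas phase. The blind forecast of 30.0 kcal/mol for the barrier in electronic energy above the minimum at the reactant end of the path at B3LYP-D3(BJ)/def2-SVP in the gas phase came out 18.1 kcal/mol too high.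

Do the two carbon-nitrogen bonds go together or one after the other? C9-N3 reaches half of its change at 34% of the stretch of the path in which the bonds change, and C7-N8 reaches half of its change at 37% of that stretch. As for the sequence of the two bonds, the blind forecast that C7-N8 would change before C9-N3 along the path has the numbers leaning against it: they put C9-N3 ahead, though not by enough on every measure for a firm call. The forecast that the path would run in one stage holds: the path has a single stage.

Past the top, the same two bonds remain the ones to look at, now with the two nitrogens on their way out of the ring. 96% into the stretch of the path in which the bonds change, the electronic energy at B3LYP-D3(BJ)/def2-SVP in the gas phase stands at 17.6 kcal/mol below the minimum at the reactant end of the path; C9-N3 is 2.52 Å long (bond order 0.06), C7-N8 is 2.49 Å long (0.06). The point at 96% of that stretch is not the path's end: its energy stands 12.6 kcal/mol above the minimum at the product end of the path. The step has a reaction energy in electronic energy between the minima at the two ends of the path at B3LYP-D3(BJ)/def2-SVP in the gas phase that comes to -30.2 kcal/mol. B3LYP-D3(BJ)/def2-SVP puts this step's reaction energy too high: on the same geometries ωB97M-V/def2-TZVP gives -35.3 kcal/mol.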